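How high is the barrier of this step, and which number should I quote when several are going around?

Start with the drawing: `[CH2:5]=[S+:1][O-:9].c1cc(C[C:7]#[CH:6])co1>>c1cc(C[C:7]2=[CH:6][O:9][S:1][CH2:5]2)co1`. On the left, C5 is a methylene end joined to S1, and O9 sits on the same sulfur; S1 carries the formal positive charge and O9 the formal negative one. In the partner, C6 bears only its hydrogen, while C7 bears the methylene group that links the triple bond to the furan ring. Two new bonds form, C5-C7 and O9-C6, while C5-S1 drops to a single bond and C6-C7 drops from a triple to a double bond. A ring of five atoms closes through S1. The step drawn here, read from left to right, is a 1,3-dipolar cycloaddition of a sulfine (a thiocarbonyl oxide) to an alkyne.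

Two questions are open. How high does the saddle point stand? And how much of that answer depends on what we choose to count and on the method we use?

Take one convention before any energy. Unless something else is named, barriers are counted from the separated molecules and given in electronic energy, in the gas phase, at ωB97M-V/def2-TZVP//B3LYP-D3(BJ)/def2-SVP. On this convention the calculation finds a barrier of 22.3 kcal/mol at ωB97M-V/def2-TZVP//B3LYP-D3(BJ)/def2-SVP in the gas phase, in electronic energy, above the separated molecules.

That is one number for one saddle point. Now keep the level and swap the kind of energy, one step at a time. Counting zero-point energy as well, we arrive at a barrier of 23.7 kcal/mol at ωB97M-V/def2-TZVP//B3LYP-D3(BJ)/def2-SVP in the gas phase, in electronic energy with zero-point energy, above the separated molecules. The enthalpy of activation is the difference in enthalpy between the transition state and the reactants, with zero-point and thermal energy included on both sides. For enthalpy the calculation reports a barrier of 23.1 kcal/mol at ωB97M-V/def2-TZVP//B3LYP-D3(BJ)/def2-SVP in the gas phase, in enthalpy, above the separated molecules. Free energy comes next, in its harmonic form, and here we reach a barrier of 36.0 kcal/mol at ωB97M-V/def2-TZVP//B3LYP-D3(BJ)/def2-SVP in the gas phase, in free energy (harmonic, 1 atm), above the separated molecules. A different treatment of the low modes gives a barrier of 36.6 kcal/mol at ωB97M-V/def2-TZVP//B3LYP-D3(BJ)/def2-SVP in the gas phase, in free energy (low modes after Grimme, 1 atm), above the separated molecules. The last choice is the standard state, and the harmonic free energy then comes out as a barrier of 34.1 kcal/mol at ωB97M-V/def2-TZVP//B3LYP-D3(BJ)/def2-SVP in the gas phase, in free energy (harmonic, 1 M), above the separated molecules. With the low modes treated as before at that standard state, we have a barrier of 34.7 kcal/mol at ωB97M-V/def2-TZVP//B3LYP-D3(BJ)/def2-SVP in the gas phase, in free energy (low modes after Grimme, 1 M), above the separated molecules.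

Now go back to electronic energy, hold the geometries still, and change only the method. Keeping the structures of the saddle point and of the minima on both sides as B3LYP-D3(BJ)/def2-SVP gave them, the barrier in electronic energy above the separated molecules in the gas phase is 11.7 kcal/mol at B3LYP-D3(BJ)/def2-SVP, 19.0 kcal/mol at B3LYP/6-31G(d), 16.6 kcal/mol at ωB97X-D/def2-SVP, 24.2 kcal/mol at ωB97X-D/def2-TZVP and 22.3 kcal/mol at ωB97M-V/def2-TZVP. Each of these also has its own distance from the level that supplied the geometries. Going through them in turn, set against B3LYP-D3(BJ)/def2-SVP, B3LYP/6-31G(d)//B3LYP-D3(BJ)/def2-SVP raises the barrier, counted from the separated molecules, by 7.3 kcal/mol; both barriers are in electronic energy in the gas phase. Next, set against B3LYP-D3(BJ)/def2-SVP, ωB97X-D/def2-SVP//B3LYP-D3(BJ)/def2-SVP raises the barrier, counted from the separated molecules, by 4.9 kcal/mol; both barriers are in electronic energy in the gas phase. Finally, set against B3LYP-D3(BJ)/def2-SVP, ωB97X-D/def2-TZVP//B3LYP-D3(BJ)/def2-SVP raises the barrier, counted from the separated molecules, by 12.5 kcal/mol; both barriers are in electronic energy in the gas phase.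

Where does the step lead, once the ring has closed? The step has a -58.4 kcal/mol reaction energy at B3LYP-D3(BJ)/def2-SVP in the gas phase, in electronic energy, between the minima at the two ends of the path. The ring closure carries a -47.3 kcal/mol reaction energy at ωB97M-V/def2-TZVP//B3LYP-D3(BJ)/def2-SVP in the gas phase, in electronic energy, between the minima at the two ends of the path.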